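Notes for later, on this step: `CN(C)C(=O)C[CH2:3][C:2](=O)[CH:1]=[N+:8]=[N-:6]>>CN(C)C(=O)C[CH2:3][CH:1]=[C:2]=O.[N:8]#[N:6]`.

Start with what sits where. C1 carries one hydrogen and the diazo group, with N8 bound directly to it and N6 at the far end of that group. As drawn, N8 bears the formal plus and N6 the formal minus. C2, right next to C1, is the ketone carbon, with its oxygen double-bonded to it. C3 is the methylene on the other side of C2. C3 is bonded to one further methylene, and that methylene is bonded to the carbonyl carbon of the dimethylamide group.

Now the right-hand side of the arrow. N8 and N6 leave as one molecule, dinitrogen, so C1 has lost its bond to the diazo group. What stays behind is a ketene: C2 keeps its oxygen and is double-bonded to C1. The place to look is the chain. Read along the three carbons: C3, C2, C1 in the reactant, but C3, C1, C2 in the ketene. C3 has changed partners, so the chain has moved across from the carbonyl carbon to its neighbour. C1 keeps its hydrogen, and in the ketene it bears that hydrogen, C3 and the double bond to C2. C3 keeps both of its hydrogens. The dimethylamide end takes no part, and none of its bonds changes. All of this happens in the same step, and two bonds break while one forms. How high is the barrier of that step?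

Each number in a solvent rests on single points at the gas-phase geometries, in electronic energy at B3LYP-D3(BJ)/def2-SVP, and is set against the gas phase; the barrier is counted from the minimum at the reactant end of the path; up to 0.5 kcal/mol counts as about the same. The calculation gives the step a barrier of 43.0 kcal/mol in the gas phase. Acetonitrile raises the barrier by 0.4 kcal/mol in the conductor-like model and raises it by 1.0 kcal/mol in SMD: the first counts as about the same as in the gas phase. Toluene raises the barrier by 0.1 kcal/mol in the conductor-like model and raises it by 1.1 kcal/mol in SMD: the first counts as about the same as in the gas phase. Between the two solvents in the conductor-like model the barrier differs by 0.3 kcal/mol, which counts as about the same. Charges are IAO charges. The labelled atoms as drawn are C1, C2 and C3 on the carbon side and N8 and N6 of the diazo group: C3-C1 forms, C3-C2 and C1-N8 break, C2-C1 rises to a double bond, and N8-N6 ends as the triple bond of dinitrogen. The labelled atoms bear 0.36 e less charge, whatever its sign, at the transition state than at the reactant end of the path. Of every 100 steps computed alike whose labelled atoms bear over 0.10 e less charge, signs aside, at the transition state, acetonitrile in the conductor-like model lowers the barrier in 31, leaves it about the same in 36 and raises it in 33: this step is one of the 36 with about the same barrier; in SMD acetonitrile raises this step's barrier. This step's gas-phase barrier is better taken from ωB97M-V/def2-TZVP, which on the same geometries gives 32.9 kcal/mol.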